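As drawn, `CC[N:6]=[N+:3]=[N-:9]` is ethyl azide: the ethyl group is on N6, the azide chain runs N6, N3, N9, the formal plus charge is on N3 and the formal minus charge is on N9, which carries no group. Its partner `c1ccc(C[C:7]#[CH:1])nc1` is a terminal alkyne with its triple bond between C1 and C7. C1 is the end carbon and bears one hydrogen. C7 bears a methylene group, and that methylene links to a pyridine ring at the carbon right beside the ring nitrogen.

The two ends of the azide add across the triple bond: N6 forms a new bond to C7, and N9 forms a new bond to C1. No bond breaks outright: C7-C1, N6-N3 and N3-N9 become bonds of the new ring. The product `CC[n:6]1[n:3][n:9][cH:1][c:7]1Cc1ccccn1` has a five-membered ring of three nitrogens and two carbons, in which N6 bears the ethyl group, C7 the methylene group and C1 its hydrogen, and neither formal charge remains.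

52 reactions that we have computed ourselves make up a card (a summary in numbers, counted over reactions of one class) of this reaction's class: each is, as drawn, a 1,3-dipolar cycloaddition of an azide to an alkyne; all of them pair an azide with a terminal alkyne; of each the card counts the path that bonds the substituted carbon of the alkyne to the substituted nitrogen of the azide. The card's members are told apart by the group on the azide's nitrogen and the group on the methylene carbon beside a terminal triple bond; no other drawn feature differs among them. All energies here are electronic, at ωB97M-V/def2-TZVP//B3LYP-D3(BJ)/def2-SVP in the gas phase, and a barrier is measured from the separated molecules. 18.0 kcal/mol is the card's median barrier, and 16.4 kcal/mol to 19.3 kcal/mol holds eight of ten of its barriers. For a member left out, the estimate by the others' median lies 1.1 kcal/mol from its calculated barrier on the mean; it comes within two kcal/mol for 88% of the members. The estimate for this reaction is 18.0 kcal/mol: the median of the members beside it. Computed, this reaction's barrier comes to 17.5 kcal/mol. That lies inside the span of the card's middle eight tenths. The estimate missed by 0.5 kcal/mol, too high; that is smaller than the card's mean error of 1.1 kcal/mol. At the saddle point, N6-C7: between 2.20 Å and 2.25 Å in eight of ten of the card's reactions, 2.23 Å by the card's estimate, 2.21 Å in the calculation; N9-C1: between 2.10 Å and 2.16 Å in eight of ten of the card's reactions, 2.12 Å by the card's estimate, 2.13 Å in the calculation. Which of the two forming bonds is the longer, the estimate has right: N6-C7.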